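`C[CH:5]1[C:1](=O)[NH:9][CH:3]1C`

Bonds to sort out on this step: C3-C5, N9-C1, C5-C1 and C3-N9, all read off the drawn reaction `C[CH:5]1[C:1](=O)[NH:9][CH:3]1C>>[H]/[N:9]=[CH:3]/C.C[CH:5]=[C:1]=O`. The steps of its class are taken from two public data sets and computed anew: those in which the same pattern of bonds between the same elements forms, breaks and changes in order.

The reactant `C[CH:3]1[NH:9][C:1](=O)[CH:5]1C` is a beta-lactam, a ring of four atoms running C1, N9, C3, C5. C1 is the amide carbonyl carbon: it carries the oxygen and is bonded to N9 and C5. N9 bears one hydrogen and stands between C1 and C3. C3 bears a methyl group and a hydrogen, and C5 bears a methyl group and a hydrogen as well, which makes the two methyl-bearing ring carbons neighbours. One neutral molecule stands on the left and two neutral molecules on the right. No other reagent takes part, and every atom of the reactant ends up in one of the two products.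

The ring comes apart across two opposite sides. C3-C5 breaks, and N9-C1 breaks, which is the amide link itself. That leaves C3 with N9 in one fragment and C5 with C1 in the other. In the same step C5-C1 rises to a double bond and C3-N9 rises to a double bond. No bond forms between atoms that are unbonded in the reactant. At the saddle point the reacting atoms C1, C3, C5 and N9 form a ring of four atoms. The new double bonds define the products: the imine `[H]/[N:9]=[CH:3]/C`, where C3 has its methyl group and hydrogen and N9 its hydrogen, and the ketene `C[CH:5]=[C:1]=O`, where C1 has its oxygen and C5 its methyl group and hydrogen.

On geometries from B3LYP-D3(BJ)/def2-SVP throughout: electronic energies in the gas phase, with barriers from the minimum at the reactant end of the path. 70.1 kcal/mol at B3LYP/def2-SVP, 69.4 kcal/mol at B3LYP-D3(BJ)/def2-SVP: this step's barrier moves by -0.7 kcal/mol between the two. Eight of ten of the 85 steps of its class computed alike show a move between -0.8 kcal/mol and +0.1 kcal/mol, with a median of -0.5 kcal/mol: this step lies inside that span. Between B3LYP/def2-SVP and B3LYP-D3(BJ)/def2-SVP the class's median move is small, -0.5 kcal/mol: on a next step of this class computed alike it is the allowance that counts: 0.6 kcal/mol around the barrier at B3LYP/def2-SVP with the median added, as in eight of ten or more of these steps. On this step itself 70.1 kcal/mol with the median added gives 69.6 kcal/mol, 0.2 kcal/mol from the 69.4 kcal/mol at B3LYP-D3(BJ)/def2-SVP: within that allowance; without the median added the miss is 0.7 kcal/mol; this step is one of the 85 steps counted.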